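Look at the two reactants with me before any number comes in. The methyl member is `[H]/N=[C:4](/N)[CH:6](C)/[C:8](N)=[N:3]/C` and the hydrogen member is `[H]/N=[C:4](/N)[CH2:6]/[C:8](N)=[N:3]/C`. What sits on the reacting atoms? C4 is an amidine carbon with an imine nitrogen and an amino group on it. C8 bears an amino group and is double-bonded to N3, and N3 bears a methyl group. C6 is the saturated carbon between C4 and C8. Between reactant and product, N3-C4 forms and C4-C6 breaks, and the four reacting atoms make a ring of four at the saddle point. For the methyl member the whole step is `[H]/N=[C:4](/N)[CH:6](C)/[C:8](N)=[N:3]/C>>[H]/N=[C:4](/N)[N:3](C)/[C:8](N)=[CH:6]\C`.

Where is the one change? It is the group on C6, an atom that gives up a bond: a methyl group in one reactant, a hydrogen in the other.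

What would you say from the structures alone? The forecaster reasoned that C6 at the saddle point is already partly trigonal and partly double-bonded to C8. It reasoned that a methyl group on such a developing alkene carbon should stabilise the saddle point, and that the product should gain the whole of that stabilisation. The forecaster judged the opposing effects of the methyl group to be minor. It expected the methyl member to have the lower barrier.

Now the energies, and a word on convention: what follows is electronic energy at B3LYP-D3/TZVP in the gas phase wherever nothing else is named, with each barrier counted from the reactant as the data set optimised it on its own. The energies are the RGD1 data set's own, at B3LYP-D3/TZVP; the set assigned each saddle point to its reaction with a trained classifier and reports no path followed from any of them at a DFT level; bond orders and charges are ours, at B3LYP-D3(BJ)/def2-SVP on the data set's geometries. On the two barriers: the barrier in electronic energy at B3LYP-D3/TZVP in the gas phase (above the reactant as the data set optimised it on its own) of the methyl member and that of the hydrogen member lie 0.2 kcal/mol apart, which counts as about the same. On the blind forecast: the blind forecast that the methyl member would have the lower barrier does not hold: the barrier in electronic energy at B3LYP-D3/TZVP in the gas phase (above the reactant as the data set optimised it on its own) for the hydrogen member, 61.8 kcal/mol, and that for the methyl member, 61.6 kcal/mol, are about the same.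

Now set the two saddle points side by side. The methyl group stands on C6. The bond to ask about next is C4-C6: C6-C4 at the transition state of the hydrogen member, 1.95 Å, is shorter than C4-C6 at the transition state of the methyl member, 2.03 Å. And the new bond to nitrogen? Here C4-N3 at the transition state of the hydrogen member, 1.59 Å, is longer than N3-C4 at the transition state of the methyl member, 1.55 Å.

How far has each bond changed? A definition is needed: by bond order is meant the Wiberg bond order in the IAO basis, at B3LYP-D3(BJ)/def2-SVP on the data set's geometries. Within each member, at the transition state of the methyl member, N3-C4 is further along than C4-C6, and C4-N3 is further along than C6-C4 at the transition state of the hydrogen member. On the average over the two bonds: the mean share of their change in bond order that the two forming and breaking bonds have made at the transition state of the hydrogen member, 56%, is smaller than that at the transition state of the methyl member, 63%. That places the two saddle points: the transition state of the methyl member is late, and the transition state of the hydrogen member is central. How evenly do the bonds change? The calculation finds that the synchronicity at the transition state of the hydrogen member, 0.81, and that at the transition state of the methyl member, 0.81, are about the same. What remains is the product side, where the reaction energy in electronic energy at B3LYP-D3/TZVP in the gas phase (between the molecules of the two sides, each as the data set optimised it on its own) for the hydrogen member, 11.7 kcal/mol, and that for the methyl member, 11.3 kcal/mol, are about the same.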